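Let us begin with what sits around the reacting atoms in `O=C(C(F)(F)F)[C:4]1=[CH:8][CH:9]=[CH:5][C@H:2]1[SiH3:3]>>O=C(C(F)(F)F)[C:4]1=[CH:2][C@H:5]([SiH3:3])[CH:9]=[CH:8]1`. The ring has five carbons. C2 is its one saturated carbon, and it carries the silyl group and a hydrogen. One neighbour of C2, namely C4, carries the trifluoroacetyl group, and the other neighbour, C5, carries only a hydrogen. Reading across the arrow, Si3-C2 breaks and Si3-C5 forms. C2-C4 and C9-C8 each rise to a double bond, while C5-C9 and C8-C4 each drop to a single bond.

The step drawn here, read from left to right, is a [1,5]-sigmatropic shift of a silyl group around a cyclopentadiene ring.

From the structures one would expect anion-like charge on the ring at the transition state. The forecaster reasoned that the trifluoroacetyl group on C4 would take up that charge. It expected that group to ease the climb. For the two ends of the step, the forecaster judged that the difference would be subtle. The forecaster argued that the linear conjugation of the reactant should be worth more than the cross-conjugation of the product. The forecaster reasoned as well that the reactant would benefit from having the silyl-bearing carbon next to the acyl-bearing carbon. It expected the product to lie slightly above the reactant.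

Now we need a convention on the board: energies are given in electronic energy at ωB97M-V/def2-TZVP//B3LYP-D3(BJ)/def2-SVP in the gas phase, unless something else is named, and a barrier is counted from the reactant at its lowest located minimum. Our silyl shift then has a barrier in electronic energy above the reactant at its lowest located minimum at ωB97M-V/def2-TZVP//B3LYP-D3(BJ)/def2-SVP in the gas phase that comes to 12.7 kcal/mol.

The blind forecast of 12.5 kcal/mol for the barrier in electronic energy above the reactant at its lowest located minimum at ωB97M-V/def2-TZVP//B3LYP-D3(BJ)/def2-SVP in the gas phase came out 0.2 kcal/mol too low, which counts as a hit.

Let us change the kind of energy, one term at a time. With zero-point energy, we have a barrier in electronic energy with zero-point energy above the reactant at its lowest located minimum at ωB97M-V/def2-TZVP//B3LYP-D3(BJ)/def2-SVP in the gas phase that comes to 12.5 kcal/mol.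

The enthalpy of activation is the heat content of the saddle point minus that of the reactant, with the vibrational and thermal energy of the nuclei counted in. For that quantity we write a barrier in enthalpy above the reactant at its lowest located minimum at ωB97M-V/def2-TZVP//B3LYP-D3(BJ)/def2-SVP in the gas phase that comes to 12.0 kcal/mol. The harmonic treatment of free energy brings a barrier in free energy (harmonic, 1 atm) above the reactant at its lowest located minimum at ωB97M-V/def2-TZVP//B3LYP-D3(BJ)/def2-SVP in the gas phase that comes to 13.3 kcal/mol. Treating the low modes after Grimme, we have a barrier in free energy (low modes after Grimme, 1 atm) above the reactant at its lowest located minimum at ωB97M-V/def2-TZVP//B3LYP-D3(BJ)/def2-SVP in the gas phase that comes to 13.1 kcal/mol. The standard state comes next, and there we note a barrier in free energy (low modes after Grimme, 1 M) above the reactant at its lowest located minimum at ωB97M-V/def2-TZVP//B3LYP-D3(BJ)/def2-SVP in the gas phase that comes to 13.1 kcal/mol.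

Now the starting point of the count. The path has a minimum of its own at its reactant end, and from there we read a barrier in electronic energy above the minimum at the reactant end of the path at ωB97M-V/def2-TZVP//B3LYP-D3(BJ)/def2-SVP in the gas phase that comes to 9.5 kcal/mol.

Where does the step lead? We find a reaction energy of 2.0 kcal/mol in electronic energy between the separate, relaxed molecules of the two sides at ωB97M-V/def2-TZVP//B3LYP-D3(BJ)/def2-SVP in the gas phase.

The blind forecast of 2.0 kcal/mol for the reaction energy in electronic energy between the separate, relaxed molecules of the two sides at ωB97M-V/def2-TZVP//B3LYP-D3(BJ)/def2-SVP in the gas phase came out exactly right, which counts as a hit.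

The path shows a reaction energy of -1.2 kcal/mol in electronic energy between the minima at the two ends of the path at ωB97M-V/def2-TZVP//B3LYP-D3(BJ)/def2-SVP in the gas phase.

We also note a reaction energy of 0.7 kcal/mol in electronic energy between the minima at the two ends of the path at B3LYP-D3(BJ)/def2-SVP in the gas phase.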